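`CCC(=O)[C@H:7]1[CH2:9][C:5](C(F)(F)F)=[N:3]1>>CCC(=O)/[CH:7]=[N:3]/[C:5](C(F)(F)F)=[CH2:9]`

`FC(F)(F)[C:5]1=[N:3][C@H:7](C2CC2)[CH2:9]1>>FC(F)(F)[C:5](/[N:3]=[CH:7]/C1CC1)=[CH2:9]`

One class holds both reactions shown: taken from left to right as drawn, either one is a four-electron ring opening of a 1-azetine.

Single change between the two: the propanoyl member has a propanoyl group on C7 where the cyclopropyl member has a cyclopropyl group. Left-hand side, both members: a four-membered ring of three carbons and one nitrogen, with one double bond in the ring. By labels, C7 is joined to N3 and C9, C5 is joined to N3 and C9, the ring double bond is C5-N3, and C5 carries a trifluoromethyl group. Right-hand side, both members: no four-membered ring, just an open chain running C7, N3, C5, C9, with C9 as a methylene end. Bond changes, the same in both members: C9-C7 breaks. N3-C7 rises to a double bond and C9-C5 rises to a double bond, and the right-hand side has both of these where the left-hand side has single bonds. C5-N3 drops to a single bond. Note for later: the changed group sits directly on C7, an atom whose bonds change, on both sides of each reaction. It is attached there through its carbonyl carbon in the propanoyl member and through a ring carbon in the cyclopropyl member.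

The level B3LYP-D3(BJ)/def2-SVP and the gas phase are common to the four reaction energies; both reaction energies are defined alike: the difference between the reactant and the product, each at its lowest located minimum, with the left-hand side subtracted; neither kind of energy has structures of its own: structures and harmonic frequencies are those of B3LYP-D3(BJ)/def2-SVP; a difference of 1.0 kcal/mol or less is too close to call; above that, the lower reaction energy is the more negative or less positive one; free energy is meant at 298.15 K, with each molecule as an ideal gas at 1 atm. The propanoyl member's reaction energy in electronic energy amounts to -10.0 kcal/mol, the cyclopropyl member's to -12.1 kcal/mol: a difference of 2.1 kcal/mol, and the cyclopropyl member lies lower. Taken in free energy, the reaction energy is -10.4 kcal/mol in the propanoyl member's case and -13.1 kcal/mol in the cyclopropyl member's: a difference of 2.7 kcal/mol, and the cyclopropyl member lies lower. Subtracting the propanoyl member's reaction energy from the cyclopropyl member's gives the energy of a formal exchange: the cyclopropyl member's reaction forwards, the propanoyl member's backwards. From electronic energy to free energy, -0.4 kcal/mol is the shift of the propanoyl member's reaction energy and -1.0 kcal/mol that of the cyclopropyl member's; the difference between the two changes by 0.6 kcal/mol, from -2.1 kcal/mol to -2.7 kcal/mol. The count for this class covers 313 pairs built from 264 reactions: signs aside, the median is 1.5 kcal/mol for a reaction energy's shift and 0.4 kcal/mol for a difference's change, and 1.0 kcal/mol bounds the change in eight pairs out of ten; 232 pairs can be ranked in electronic energy, and in free energy the ranking is unchanged in 198, reversed in none and lost, as too close, in 34; this pair is one of the pairs counted for the class. For a pair of the class that was not counted, the difference in electronic energy is kept as the estimate in free energy, with 1.0 kcal/mol either way covering eight cases out of ten; in 198 of the 232 ranked pairs the lower member stays the same; a difference changes by 0.4 kcal/mol in the median, a reaction energy on its own shifts by 1.5 kcal/mol: at least twice as much; agreement between the two settings is counted; the accuracy of the harmonic treatment is a separate matter. Held against that rule, this pair's difference changes by 0.6 kcal/mol, within the rule's 1.0 kcal/mol; the cyclopropyl member stays the lower member, in electronic energy and in free energy.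

How often such an estimate holds was counted on some computed cases of the class; for further cases it may hold less often.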